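`COc1ccc([CH:8]=[N+:2]=[N-:5])cc1.C[C:9]#[CH:1]>>COc1ccc([C@H:8]2[N:2]=[N:5][CH:1]=[C:9]2C)cc1`

`COc1ccc([CH:8]=[N+:2]=[N-:5])cc1.Cl[C:9]#[CH:1]>>COc1ccc([C@H:8]2[N:2]=[N:5][CH:1]=[C:9]2Cl)cc1`

Read from left to right, both reactions drawn here are of one class: each is a 1,3-dipolar cycloaddition of a diazo compound to an alkyne.

The single change between the two structures lies on the alkyne: the methyl member carries a methyl group on C9, and the chloro member carries a chlorine atom on that same atom. The other partner is identical in both. It is a diazo compound in which C8 bears one hydrogen and a para-methoxyphenyl ring and is doubly bonded to N2; N2, with a formal positive charge, is doubly bonded to N5, with a formal negative charge. The alkyne is propyne in the methyl member and chloroethyne in the chloro member, each with a triple bond C9-C1 and a hydrogen on C1. In both reactions two new bonds form, C8-C9 and N5-C1, and no bond is drawn as breaking. C8-N2 drops to a single bond, and C9-C1 drops to a double bond. The changed group stands directly on C9, an atom that gains a bond; the methoxy group stands on the aryl ring, further off. Each product is a ring of five atoms, C8, N2, N5, C1 and C9, with one double bond between N2 and N5 and another between C1 and C9. In it, C8 carries its hydrogen and the aryl ring, and C9 carries the methyl group or the chlorine atom.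

Each structure is optimised at B3LYP-D3(BJ)/def2-SVP, and the harmonic frequencies are computed on it at the same level; the level B3LYP-D3(BJ)/def2-SVP and the gas phase hold for every barrier here; the two barriers have one kind of zero: the separated molecules; no lower barrier is named where the two lie within 1.0 kcal/mol; the free energies are for 298.15 K, each molecule taken as an ideal gas at 1 atm; two freely moving molecules have become one body at the saddle point, which trades translation and rotation for vibration, and the free energy counts this trade where the electronic energy does not.

In electronic energy one finds a barrier of 13.9 kcal/mol for the methyl member and of 10.9 kcal/mol for the chloro member; between the two lies a gap of 3.0 kcal/mol, the chloro member being the lower.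

The methyl member's barrier stands at 26.2 kcal/mol and the chloro member's at 22.4 kcal/mol in free energy, a gap of 3.8 kcal/mol with the chloro member as the lower.

Going from electronic energy to free energy, the barrier of the methyl member moves by +12.3 kcal/mol, that of the chloro member by +11.5 kcal/mol; with its sign, as the chloro member's barrier less the methyl member's, the gap reads -3.0 kcal/mol and then -3.8 kcal/mol: a move of 0.8 kcal/mol.

For the 327 pairs counted in this class, which 313 reactions make up, the same change of the kind of energy moves a barrier by 12.8 kcal/mol in the median and a pair's gap by 0.6 kcal/mol, sizes without sign; eight of ten gaps move by 1.1 kcal/mol or less; where the gap is called in electronic energy, in 226 pairs, the order holds in free energy in 196, turns in none and is too close to call in 30; the count holds this pair too.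

If a further pair of this class is in question, take the gap in electronic energy as the estimate of the gap in free energy, usually to within 1.1 kcal/mol; the barriers themselves move at least twice as far: 12.8 kcal/mol in the median against 0.6 kcal/mol; these numbers are on the change of the kind of energy alone, not on how true the harmonic treatment is.

Here the gap moves by 0.8 kcal/mol and so lies within the 1.1 kcal/mol that eight of ten keep; the chloro member has the lower barrier in electronic energy and in free energy alike: the order holds.

How often such an estimate holds was counted on some computed cases of the class; for further cases it may hold less often.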